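`C[Si](C)(C)[N:3]=[N+:9]=[N-:1].C1CC1[CH:7]=[CH2:8]>>C[Si](C)(C)[N:3]1[N:9]=[N:1][CH2:8][C@H:7]1C1CC1`

In the azide group as drawn, is it the central nitrogen atom, the one with the formal positive charge, whose charge changes most on the way to the transition state?

The trimethylsilyl azide `C[Si](C)(C)[N:3]=[N+:9]=[N-:1]` and the vinylcyclopropane `C1CC1[CH:7]=[CH2:8]` combine to the ring compound `C[Si](C)(C)[N:3]1[N:9]=[N:1][CH2:8][C@H:7]1C1CC1`. Two bonds form, N3-C7 and N1-C8, and they close a ring of three nitrogen atoms and two carbon atoms. For the geometry from which the path sets out, at the reactant end of the path the two partners lie side by side in one complex.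

In e, and in the order reactant end of the path, transition state, product end, the labelled atoms bear these IAO charges, at B3LYP-D3(BJ)/def2-SVP: N3 -0.53, -0.45, -0.37; N9 0.35, 0.18, -0.03; N1 -0.24, -0.19, -0.21; C7 -0.12, -0.09, -0.03; C8 -0.31, -0.30, -0.18. N9 is the middle nitrogen atom of the azide group, drawn with a formal positive charge between the nitrogen atom that bears the silyl group and the terminal nitrogen atom; on the way to the transition state N9 has become more negative by 0.17 e: the largest such shift among the labelled atoms. Of the whole shift in charge on the labelled atoms the larger part lies after the transition state.

Again reactant end, transition state, product end of the path: the Wiberg orders (IAO basis, at B3LYP-D3(BJ)/def2-SVP) of the bonds that change: N3-C7 0.00, 0.34, 0.95; N1-C8 0.00, 0.42, 1.00; N3-N9 1.58, 1.45, 1.18; C7-C8 1.94, 1.50, 0.99; N9-N1 2.27, 2.04, 1.80. Over the bonds that form or break (N3-C7 and N1-C8), and not over those that only change their order, the synchronicity at the transition state comes to 0.92; at 1 all of them would have gone through the same share of their change in bond order. C8 is the unsubstituted methylene end of the vinyl group, and N1 is the terminal nitrogen atom of the azide group; in the mode that belongs to the single imaginary frequency of 421i cm-1 at the transition state, N1-C8 has the largest share of the stretching of the two forming bonds: 61%. N9 takes part in neither new bond of the ring and stays joined to both of its nitrogen neighbours throughout the drawing. Added up over the changing bonds that end at one atom, the Wiberg orders at the reactant end of the path, at the transition state and at the product end come to: N9 (N3-N9 and N9-N1): 3.85, 3.49, 2.98, at the transition state neither lowest nor highest by as much as 0.10.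

For the passage of the azide group and the vinyl group through the ring of five reacting atoms, the calculation yields a barrier in electronic energy above the separated molecules at ωB97M-V/def2-TZVP//B3LYP-D3(BJ)/def2-SVP in the gas phase that comes to 21.7 kcal/mol.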